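`O=C[C:8]([CH:6]=[CH2:2])=[CH2:5].C[C:7](c1ccccc1)=[S:3]>>C[C@:7]1(c2ccccc2)[CH2:2][CH:6]=[C:8](C=O)[CH2:5][S:3]1`

`N#C[C:8]([CH:6]=[CH2:2])=[CH2:5].C[C:7](c1ccccc1)=[S:3]>>C[C@@:7]1(c2ccccc2)[CH2:2][CH:6]=[C:8](C#N)[CH2:5][S:3]1`

The two reactions drawn here belong to one class: read from left to right, each is a hetero-Diels-Alder reaction of a diene with a thiocarbonyl compound.

In both the formyl member and the cyano member the thiocarbonyl partner is the same molecule: C7 carries a methyl group and a phenyl group and is double-bonded to S3. The diene skeleton is also common to both, a chain of four carbons running C2, C6, C8, C5, with double bonds C2-C6 and C8-C5 joined by the single bond C6-C8; C2 and C5 are its two methylene ends. In each reaction two bonds form, C2-C7 and C5-S3, and none breaks. C2-C6, C8-C5 and C7-S3 each drop to a single bond, and C6-C8 rises to a double bond.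

The one group that is changed is the substituent on C8: a formyl group in the formyl member, a cyano group in the cyano member. C8 is an inner carbon of the diene. It gains no new neighbour, and it is bonded directly to C5, which gains the new bond to S3. C6 stands between C8 and C2, the other carbon that gains a new bond.

Each product holds a ring of six atoms: S3, C5, C8, C6, C2 and C7. Within this ring C7 is bonded to S3 and C2, and it keeps its methyl and phenyl groups. C8 is double-bonded to C6 and bonded to C5, and it keeps the formyl or cyano group.

At 1.0 kcal/mol or less a gap counts as too close to call; the barriers are given in electronic energy, all of them at B3LYP-D3(BJ)/def2-SVP; one set of geometries, from the gas phase, serves both media; both members' barriers are counted from the separated molecules.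

For the formyl member the barrier in the gas phase is 2.6 kcal/mol, for the cyano member it is 5.0 kcal/mol; the gap is 2.4 kcal/mol, and the lower barrier is the formyl member's.

The formyl member comes to a barrier of 2.6 kcal/mol in a conductor-like polarizable continuum model of toluene, the cyano member to one of 5.4 kcal/mol; between the two lies a gap of 2.8 kcal/mol, the formyl member being the lower.

The barriers move by 0.0 kcal/mol for the formyl member and by +0.4 kcal/mol for the cyano member between the gas phase and the conductor-like model of toluene; taken as the cyano member's barrier less the formyl member's, the gap is +2.4 kcal/mol in the gas phase and +2.8 kcal/mol in the conductor-like model of toluene, a move of 0.4 kcal/mol.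

Taking the counted pairs of the class together, 80 pairs of 107 reactions, barriers move by 0.4 kcal/mol in the median, gaps by 0.2 kcal/mol, each taken without its sign; in eight of ten pairs the gap moves by 0.4 kcal/mol at most; 57 of the pairs have a gap that is called in the gas phase: in the conductor-like model of toluene the order is kept in 57 of these, turned round in none and too close to call in none; this pair is one of those counted.

Where a further pair of the class comes in, the gap in the gas phase carries over to the conductor-like model of toluene as it is, within 0.4 kcal/mol in eight cases of ten; against a gap's 0.2 kcal/mol, a barrier's own median move is 0.4 kcal/mol: twice as much or more; these numbers leave aside how near the continuum model comes to the truth.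

This pair's gap moves by 0.4 kcal/mol, within the allowance of 0.4 kcal/mol; the order of the two holds, with the formyl member the lower in the gas phase as in the conductor-like model of toluene.

How often such an estimate holds was counted on some computed cases of the class; for further cases it may hold less often.

B3LYP-D3(BJ)/def2-SVP puts the gas-phase barriers too low: on the same geometries ωB97M-V/def2-TZVP gives 10.3 kcal/mol for the formyl member and 12.4 kcal/mol for the cyano member.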